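Look at the two molecules as drawn. In `CC[CH:6](C)[NH2:2]`, C6 carries a methyl group, an ethyl group, the hydrogen H6 and the amino nitrogen N2, and H2 is one of the two hydrogens on N2. In `[NH:4]=[O:8]`, N4 is doubly bonded to O8 and carries one hydrogen of its own. What has to happen to reach `[H]/[N:2]=[C:6](\C)CC` and `[NH2:4][OH:8]`? Two bonds must form, N4-H2 and O8-H6, and two must break, N2-H2 and C6-H6. C6-N2 rises to a double bond, and N4-O8 drops to a single bond. All of this happens in the same step, and at the saddle point the reacting atoms form a ring of six atoms.

You will find that saddle point, and the minima on both sides, optimised at B3LYP-D3(BJ)/def2-SVP. Then B3LYP/def2-SVP and M06-2X/def2-TZVP enter as single points on those geometries. Two questions are open. How high is the barrier, and how far does that figure differ from level to level? Unless something else is named, an energy here is an electronic energy at B3LYP-D3(BJ)/def2-SVP in the gas phase, and a barrier is counted from the separated molecules.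

Start with the shifts. Which way does the barrier shift at B3LYP/def2-SVP, and by how much? Set against B3LYP-D3(BJ)/def2-SVP, B3LYP/def2-SVP//B3LYP-D3(BJ)/def2-SVP raises the barrier, counted from the separated molecules, by 3.5 kcal/mol, both in electronic energy in the gas phase. And at M06-2X/def2-TZVP? Set against B3LYP-D3(BJ)/def2-SVP, M06-2X/def2-TZVP//B3LYP-D3(BJ)/def2-SVP raises the barrier, counted from the separated molecules, by 11.2 kcal/mol, both in electronic energy in the gas phase.

Now, how high is the saddle point itself? With the saddle point and the minima on both sides kept as optimised at B3LYP-D3(BJ)/def2-SVP, the barrier in electronic energy above the separated molecules in the gas phase comes to 15.5 kcal/mol at B3LYP-D3(BJ)/def2-SVP, 19.0 kcal/mol at B3LYP/def2-SVP and 26.7 kcal/mol at M06-2X/def2-TZVP.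

What about the two sides of the reaction, the amine and its partner against the two products? Here you have a reaction energy in electronic energy between the separate, relaxed molecules of the two sides at B3LYP-D3(BJ)/def2-SVP in the gas phase that comes to -16.1 kcal/mol. Next to it stands a reaction energy in electronic energy between the separate, relaxed molecules of the two sides at B3LYP/def2-SVP//B3LYP-D3(BJ)/def2-SVP in the gas phase that comes to -16.9 kcal/mol. Then comes a reaction energy in electronic energy between the separate, relaxed molecules of the two sides at M06-2X/def2-TZVP//B3LYP-D3(BJ)/def2-SVP in the gas phase that comes to -19.3 kcal/mol.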